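`CNc1nc(N2CCN(CC2)C)c([c:7]([Cl:6])n1)OC.Fc1cc[c:3](cc1)[O-:8]`

Look at C7 in the substrate, `c1(N2CCN(C)CC2)c([c:7](nc(n1)NC)[Cl:6])OC`. You will see that it carries Cl6, and that its neighbours in the ring are a nitrogen and the carbon bearing the methoxy group. What comes in to attack it? In one member it is the 4-fluorophenoxide, `c1[c:3]([O-:8])ccc(c1)F`, where O8 sits on C3 of a ring with a para fluorine. In the other it is the isopropoxide, `CC([O-:8])C`, where O8 sits on a carbon carrying two methyl groups. Written out, the two reactions are `CNc1nc(N2CCN(CC2)C)c([c:7]([Cl:6])n1)OC.Fc1cc[c:3](cc1)[O-:8]>>C1CN(c2nc(NC)n[c:7]([O:8][c:3]3ccc(F)cc3)c2OC)CCN1C.[Cl-:6]` and `C1CN(CCN1C)c1c([c:7]([Cl:6])nc(n1)NC)OC.[O-:8]C(C)C>>C1N(c2nc(n[c:7](c2OC)[O:8]C(C)C)NC)CCN(C1)C.[Cl-:6]`. In each of them C7-O8 forms and C7-Cl6 breaks. What has been changed? The substrate, C7 and Cl6 are common to both members, and the difference is the group on O8. Each step is an attack by an anionic nucleophile on an aromatic carbon that carries a halogen.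

What did a blind forecaster make of these drawings? The forecaster reasoned that the charge of the 4-fluorophenoxide would be spread into its ring. It thought that this oxygen would be a weak, stabilised donor. Isopropoxide should have its charge concentrated on one oxygen. The forecaster expected that forming C7-O8 with it would release much more energy. It also reasoned that this alkoxide would bind more tightly to the substrate and deepen its reactant minimum. The forecaster expected only part of the advantage to reach the barrier. It concluded that isopropoxide would have the lower barrier and guessed a figure for the gap.

The measure is gas-phase electronic energy, from the complex of both partners, if nothing else is said. Both geometries and energies were obtained with the neural network potential OrbMol v2. The blind forecast that the isopropoxide member would have the lower barrier holds: the barrier for the 4-fluorophenoxide member, 16.1 kcal/mol, is higher than that for the isopropoxide member, 4.1 kcal/mol. As for the size of the gap, the blind forecast of 9.0 kcal/mol for the gap by which the isopropoxide member would lie below the other, ended up 3.0 kcal/mol too small. Across the pair, the barrier of the isopropoxide member lies 12.0 kcal/mol below that of the 4-fluorophenoxide member. The path began from a single starting conformer.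

Now, what do you find at each transition state? The change sits on O8. The bond to ask about next is C7-O8. C7-O8 at the transition state of the 4-fluorophenoxide member, 1.83 Å, is shorter than that bond at the transition state of the isopropoxide member, 2.17 Å. And what about the chlorine? C7-Cl6 at the transition state of the isopropoxide member, 1.75 Å, is shorter than that bond at the transition state of the 4-fluorophenoxide member, 1.79 Å.

Finally, turn to the products. In each product O8 is bonded to C7, and Cl6 has left as chloride. What does the whole step give you in energy? The reaction energy from the first minimum to the last, the products staying together as one complex for the isopropoxide member, -49.9 kcal/mol, is lower than that for the 4-fluorophenoxide member, -15.5 kcal/mol. The potential aims to copy ωB97M-V/def2-TZVPD. A shift fitted to DFT on similar steps lowered the energy of the saddle point by three tenths of a kcal/mol.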